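In `F/[CH:6]=[CH:3]/[CH:8]=[CH2:4].CC(C)C(=O)[CH:1]=[CH2:2]>>CC(C)C(=O)[C@@H:1]1[C@H:6](F)[CH:3]=[CH:8][CH2:4][CH2:2]1` two bonds have to be made, C4-C2 and C6-C1. C4-C8, C3-C6 and C2-C1 each drop to a single bond, and C8-C3 rises to a double bond. C6 carries the fluorine and C1 the carbonyl group with its isopropyl substituent, and the drawn product has a six-membered ring running through C1, C6, C3, C8, C4 and C2. The step drawn here, read from left to right, is a Diels-Alder reaction.

The saddle point and the minima on both sides were optimised at B3LYP-D3(BJ)/def2-SVP in the gas phase. At the saddle point the reacting atoms form a ring of six atoms; the shape is endo and s-cis, with the oxygen of the carbonyl group on C1 on the same side of its bond to C1 as the double bond C2-C1. Every other level here is a single point on those optimised structures. What stays open can be put as questions. How high does the saddle point stand above the separated molecules at each level, and what is the reaction energy at each? How far does each barrier differ from the one at the level of the geometry? Unless something else is named, an energy here is an electronic energy at B3LYP-D3(BJ)/def2-SVP in the gas phase and a barrier is counted from the separated molecules.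

The level of the geometry itself yields a barrier of 6.8 kcal/mol at B3LYP-D3(BJ)/def2-SVP in the gas phase, in electronic energy, above the separated molecules. Among the single points, the calculation gives a barrier of 16.6 kcal/mol at B3LYP/6-31G(d)//B3LYP-D3(BJ)/def2-SVP in the gas phase, in electronic energy, above the separated molecules. The next level in the series, which carries the same basis set, comes to a barrier of 6.2 kcal/mol at B3LYP-D3(BJ)/6-31G(d)//B3LYP-D3(BJ)/def2-SVP in the gas phase, in electronic energy, above the separated molecules. A further single point brings a barrier of 11.9 kcal/mol at M06-2X/6-311+G(d,p)//B3LYP-D3(BJ)/def2-SVP in the gas phase, in electronic energy, above the separated molecules. The series closes with a barrier of 8.8 kcal/mol at PBE0-D3(BJ)/def2-TZVP//B3LYP-D3(BJ)/def2-SVP in the gas phase, in electronic energy, above the separated molecules.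

Now the reaction energies, in the same order of levels. The level of the geometry puts the step at a reaction energy of -46.4 kcal/mol at B3LYP-D3(BJ)/def2-SVP in the gas phase, in electronic energy, between the separate, relaxed molecules of the two sides. The first two single points come to a reaction energy of -38.8 kcal/mol at B3LYP/6-31G(d)//B3LYP-D3(BJ)/def2-SVP in the gas phase, in electronic energy, between the separate, relaxed molecules of the two sides and a reaction energy of -46.7 kcal/mol at B3LYP-D3(BJ)/6-31G(d)//B3LYP-D3(BJ)/def2-SVP in the gas phase, in electronic energy, between the separate, relaxed molecules of the two sides. For the remaining two levels the calculation gives a reaction energy of -47.7 kcal/mol at M06-2X/6-311+G(d,p)//B3LYP-D3(BJ)/def2-SVP in the gas phase, in electronic energy, between the separate, relaxed molecules of the two sides and a reaction energy of -49.5 kcal/mol at PBE0-D3(BJ)/def2-TZVP//B3LYP-D3(BJ)/def2-SVP in the gas phase, in electronic energy, between the separate, relaxed molecules of the two sides.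

Set against the level of the geometry, each single point now has a shift of its own, taken in the order already used. For the first single point, from B3LYP-D3(BJ)/def2-SVP to B3LYP/6-31G(d)//B3LYP-D3(BJ)/def2-SVP the barrier, counted from the separated molecules, rises by 9.8 kcal/mol; both barriers are in electronic energy in the gas phase. For the second, from B3LYP-D3(BJ)/def2-SVP to B3LYP-D3(BJ)/6-31G(d)//B3LYP-D3(BJ)/def2-SVP the barrier, counted from the separated molecules, moves by 0.6 kcal/mol: the two values count as about the same; both barriers are in electronic energy in the gas phase. For the third, from B3LYP-D3(BJ)/def2-SVP to M06-2X/6-311+G(d,p)//B3LYP-D3(BJ)/def2-SVP the barrier, counted from the separated molecules, rises by 5.1 kcal/mol; both barriers are in electronic energy in the gas phase. For the fourth, from B3LYP-D3(BJ)/def2-SVP to PBE0-D3(BJ)/def2-TZVP//B3LYP-D3(BJ)/def2-SVP the barrier, counted from the separated molecules, rises by 2.0 kcal/mol; both barriers are in electronic energy in the gas phase.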